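`Br[C:1]#[N+:7][O-:5].CC(=O)N(C)[C:3](C)=[CH2:2]`

Start with the bonds that have to be made, C1-C2 and O5-C3, and with the fact that none has to break outright. Here is the reaction as drawn: `Br[C:1]#[N+:7][O-:5].CC(=O)N(C)[C:3](C)=[CH2:2]>>CC(=O)N(C)[C@:3]1(C)[O:5][N:7]=[C:1](Br)[CH2:2]1`.

Read the left side with me. In `[O-:5][N+:7]#[C:1]Br`, a bromine is bonded to C1, C1 is triply bonded to N7, and N7 carries O5. N7 has the formal plus charge and O5 the formal minus charge. In `[CH2:2]=[C:3](C)N(C)C(C)=O`, C2 is the methylene end of a double bond and C3 is its other end. C3 bears a methyl group and a nitrogen, and that nitrogen holds a methyl group and an acetyl group.

Now the right side. In `CC(=O)N(C)[C@@:3]1(C)[CH2:2][C:1](Br)=[N:7][O:5]1` you find a ring of five atoms: O5, N7, C1, C2 and C3. Two bonds form, C1-C2 and O5-C3, and they close that ring. C2-C3 drops to a single bond. C1 and N7, triply bonded on the left, are doubly bonded on the right. O5 stays on N7, and the bromine stays on C1. C3 keeps its methyl group and its nitrogen, and now also holds O5.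

As drawn, from left to right, this step is a 1,3-dipolar cycloaddition of a nitrile oxide to an alkene.

Let us fix the terms for what comes. For the energies, the level is B3LYP-D3(BJ)/def2-SVP in the gas phase, the energies are given in electronic energy and a barrier is counted from the complex of the two partners, unless something else is named. For the bonds, by bond order is meant the Wiberg bond order in the IAO basis.

Where on the path does the transition state lie? In the calculation, the transition state lies at 18% of the stretch of the path in which the bonds change. And how high is it? The calculation gives a barrier that comes to 11.9 kcal/mol in electronic energy above the complex of the two partners at B3LYP-D3(BJ)/def2-SVP in the gas phase. Beside it stands a barrier that comes to 16.3 kcal/mol in electronic energy above the complex of the two partners at ωB97M-V/def2-TZVP//B3LYP-D3(BJ)/def2-SVP in the gas phase.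

Is this transition state early or late? Early or late is judged here by the bond orders: on average the two forming bonds have come 19% of their way at the transition state (early under 40%, late over 60%), which makes it early; the place on the way, in per cent of the stretch, is a second measure.

Now go on along the path and watch two pairs of atoms: C1 with C2, and O5 with C3. 26% of the way along the stretch of the path in which the bonds change, the electronic energy at B3LYP-D3(BJ)/def2-SVP in the gas phase lies 11.0 kcal/mol above the complex of the two partners; C1-C2 measures 2.09 Å (bond order 0.40), O5-C3 measures 2.68 Å (0.16).

Do C1-C2 and O5-C3 change together, or one after the other? Along the path C1-C2 changes before O5-C3. At what place on the path does each of them reach the middle of its change? C1-C2 has made half of its change by 30% of the stretch of the path in which the bonds change, and O5-C3 has made half of its change by 65% of that stretch. Along the path the bonds change in one stage.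

Turn once more to the same two pairs, C1 with C2 and O5 with C3. 74% of the way along the stretch of the path in which the bonds change, the electronic energy at B3LYP-D3(BJ)/def2-SVP in the gas phase lies 21.1 kcal/mol below the complex of the two partners; C1-C2 measures 1.54 Å (bond order 0.96), O5-C3 measures 2.01 Å (0.55). From the point at 74% of that stretch the energy has 25.2 kcal/mol yet to fall to the minimum at the product end of the path. The calculation arrives at a reaction energy of -46.3 kcal/mol in electronic energy between the minima at the two ends of the path at B3LYP-D3(BJ)/def2-SVP in the gas phase. This step's reaction energy is better taken from ωB97M-V/def2-TZVP, which on the same geometries gives -55.7 kcal/mol.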